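How close can somebody come to the barrier and the transition state of this step from the drawn structures alone?

Begin with what the forecaster could see: the structures, the bonds that change and what was asked. It could see no number of the calculation. The reaction as drawn is `c1c(CCl)cccc1Cn1c2[c:6]([Cl:5])nc(N)nc2nc1.n1[n-:9]ccc1>>n1c2nc(n[c:6](c2n(Cc2cc(ccc2)CCl)c1)-[n:9]1nccc1)N.[Cl-:5]`. As drawn, the step is an attack of an anion at a halogen-bearing aromatic carbon.

Read the drawing slowly. The substrate has a six-membered ring with two nitrogens, fused to a five-membered ring with two nitrogens, and an amino group stands on the six-membered ring. C6 bears Cl5, and N9 is the charged nitrogen of the pyrazolide. C6-N9 forms and C6-Cl5 breaks. The chloromethyl group on the benzene ring is drawn the same on both sides.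

Now follow the forecaster's reasoning. The forecaster reasoned that two ring nitrogens would activate C6. It thought the amino group and the fused ring would blunt that activation. The forecaster judged the pyrazolide to be a stabilised and fairly soft anion. It expected the anion to cling firmly to the substrate before any bond changes. The forecaster concluded that reaching the top of the barrier would cost that contact and would disrupt the ring. The barrier was thought to be made up of these two costs. The forecaster pictured the ring absorbing much of the charge at the top of the barrier. It expected N9 to be well bonded to C6 in the transition state, and C6-Cl5 should be stretched there.

Now we can turn to the calculation. Behind both energies and geometries stands OrbMol v2, a neural network potential. Numbers mean gas-phase electronic energy, counted from the complex of the two partners, except where stated.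

Take the energy of the step. The calculation finds a 13.0 kcal/mol barrier. The blind guess of 15.0 kcal/mol for the barrier was 2.0 kcal/mol too high. For the step as a whole there is a reaction energy that comes to -31.0 kcal/mol from one end of the path to the other, with the products still together as one complex. The path started from one starting conformer.

Next comes the geometry, and with it a definition. GFN2-xTB provided the Wiberg bond orders and the charges. The two changing bonds carry a bond order of 0.32 for C6-N9 at the saddle and a bond order of 0.90 for C6-Cl5.

Look at the forming bond, with its two pictures side by side. The optimised structures have C6-N9 measuring 1.41 Å at the product end of the path and C6-N9 measuring 2.08 Å in the transition state. The forecast of 1.80 Å for C6-N9 turned out 0.28 Å too short.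

The breaking bond gets the same treatment. Here the computed structures show C6-Cl5 measuring 1.72 Å at the path's reactant end and C6-Cl5 measuring 1.77 Å in the transition state. The guess of 2.10 Å for C6-Cl5 ended up 0.33 Å too long. The potential was trained to match ωB97M-V in def2-TZVPD. The energy of the saddle point was lowered by three tenths of a kcal/mol, to agree with DFT on related steps.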